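`C[n:2]1[n:7][n:4][c:6](-c2ccccc2-c2ccccc2)[n:3]1`

A: A methyl group sits on N2 and an aryl group on C6 in `C[n:2]1[n:7][n:4][c:6](-c2ccccc2-c2ccccc2)[n:3]1>>C[N-:2][N+:3]#[C:6]c1ccccc1-c1ccccc1.[N:7]#[N:4]`.

B: What is that aryl group?

A: A phenyl ring joined to C6, with a second phenyl ring on the carbon ortho to that link. N3 lies between N2 and C6 and bears no substituent. N7 and N4 form the other path from N2 to C6, and they bear no substituent either.

B: How large is the ring?

A: The ring holds five atoms, four nitrogens and one carbon.

B: Which bonds have to go?

A: Read the products. `[N:7]#[N:4]` holds N7 and N4 and nothing else, so these two atoms leave the ring as dinitrogen. For that, C6-N4 breaks and N2-N7 breaks.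

B: And what remains?

A: `C[N-:2][N+:3]#[C:6]c1ccccc1-c1ccccc1` remains, an open chain of N2, N3 and C6, with the methyl group still on N2 and the aryl group still on C6.

B: What does that chain look like as drawn?

A: N2 carries a formal negative charge and N3 a formal positive charge. C6-N3 is drawn as a triple bond there, and N7-N4 is the triple bond of dinitrogen.

B: Does any new bond link atoms that were apart in the reactant?

A: None does. Both of those triple bonds grow out of links already present in the ring.

B: Do N2 and N3 stay bonded?

A: Yes, those two atoms stay bonded from reactant to product, as do C6 and its aryl group. Every atom of the reactant appears in one of the two products.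

B: How high is this step, then?

A: Each number in a solvent rests on single points at the gas-phase geometries, in electronic energy at B3LYP-D3(BJ)/def2-SVP, and is set against the gas phase; the barrier is counted from the minimum at the reactant end of the path; up to 0.5 kcal/mol counts as about the same. The calculation gives a barrier of 41.6 kcal/mol in the gas phase for this step.

B: The conductor-like model raises the barrier by 3.6 kcal/mol in acetonitrile and raises it by 2.0 kcal/mol in toluene.

A: SMD raises the barrier by 4.4 kcal/mol in acetonitrile and raises it by 2.3 kcal/mol in toluene.

B: For acetonitrile SMD leaves the barrier 0.8 kcal/mol above the conductor-like model's, the larger of the two gaps between the models.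

A: The charges are IAO charges. As drawn, the labelled atoms are the ring atoms N2, N3, N4, N7 and C6 of the reactant, and at them C6-N4 and N2-N7 break while C6-N3 and N7-N4 end as the triple bonds drawn in the products.

B: At the transition state the labelled atoms bear 0.48 e less charge, signs aside, than at the reactant end of the path.

A: In every 100 steps computed alike whose labelled atoms bear over 0.10 e less charge, signs aside, at the transition state, acetonitrile in the conductor-like model lowers the barrier in 31, raises it in 34 and leaves it about the same in 35: this step belongs to the 34 with the higher barrier; in SMD acetonitrile raises this step's barrier.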